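`C[N:5]([SiH3:2])[CH:8]=[O:1]>>C/[N:5]=[CH:8]/[O:1][SiH3:2]`

`C[N:5]([SiH3:2])[C:8](c1ccncc1)=[O:1]>>C/[N:5]=[C:8](\c1ccncc1)[O:1][SiH3:2]`

The two reactions drawn here belong to one class: read from left to right, each is a 1,3-shift of a silyl group from nitrogen to oxygen.

In both reactions, the reacting core is the same amide unit: C8 is double-bonded to O1 and singly bonded to N5, and N5 carries a methyl group and the silyl group, whose silicon atom is Si2. The methyl group stays on N5 from start to end. The Si2-O1 bond forms and the Si2-N5 bond breaks. N5-C8 rises to a double bond, and C8-O1 drops to a single bond.

The one group that is changed stands on C8. In the hydrogen member, C8 bears a hydrogen atom, and the reactant is a formamide. In the 4-pyridyl member, C8 bears a 4-pyridyl group. That group is a six-membered ring with one nitrogen atom, joined through the ring carbon opposite that nitrogen. C8 lies between N5 and O1, so the varied group sits next to both atoms that exchange the silyl group. C8 keeps its three neighbours throughout. Each product is an imidate, with Si2 on O1, the methyl group on N5, and a double bond from N5 to C8.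

A gap is called only where it is larger than 1.0 kcal/mol; one set of geometries, from B3LYP-D3(BJ)/def2-SVP, serves both kinds of energy, and the harmonic frequencies come from there too; the numbers compared are barriers at B3LYP-D3(BJ)/def2-SVP in the gas phase; both members' barriers are counted from the reactant at its lowest located minimum; to get the zero-point-corrected energy, the harmonic vibrations' zero-point energy is added to the electronic energy.

In electronic energy the calculation gives 16.5 kcal/mol for the hydrogen member and 12.5 kcal/mol for the 4-pyridyl member: the 4-pyridyl member has the lower one, by 4.0 kcal/mol.

In the zero-point-corrected energy one finds a barrier of 16.2 kcal/mol for the hydrogen member and of 12.1 kcal/mol for the 4-pyridyl member, a gap of 4.1 kcal/mol with the 4-pyridyl member as the lower.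

Between electronic energy and the zero-point-corrected energy the two barriers move by -0.3 kcal/mol (the hydrogen member) and -0.4 kcal/mol (the 4-pyridyl member); with its sign, as the 4-pyridyl member's barrier less the hydrogen member's, the gap reads -4.0 kcal/mol and then -4.1 kcal/mol: a move of 0.1 kcal/mol.

Over 244 counted pairs, made of 171 reactions of this class, 0.5 kcal/mol is the median size of a barrier's move and 0.2 kcal/mol that of a gap's; eight of ten gaps move by 0.3 kcal/mol or less; of the 162 pairs whose gap is called in electronic energy, the order is kept in the zero-point-corrected energy by 151, turned round by none and too close to call for 11; the count holds this pair too.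

Turning to a further pair of the class, take the gap in electronic energy as the estimate of the gap in the zero-point-corrected energy, usually to within 0.3 kcal/mol; the barriers themselves move at least twice as far: 0.5 kcal/mol in the median against 0.2 kcal/mol; these numbers are on the change of the kind of energy alone, not on how true the harmonic treatment is.

Here the gap moves by 0.1 kcal/mol and so lies within the 0.3 kcal/mol that eight of ten keep; the 4-pyridyl member has the lower barrier in electronic energy and in the zero-point-corrected energy alike: the order holds.

How often such an estimate holds was counted on some computed cases of the class; for further cases it may hold less often.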